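Right, the step as drawn: `CC/[CH:9]=[CH:6]/[CH:2]=[CH2:8].CO/[CH:3]=[CH:7]/C#N>>CC[C@@H:9]1[CH:6]=[CH:2][CH2:8][C@@H:7](C#N)[C@@H:3]1OC`. Two bonds have to be made: C8-C7 forms and C9-C3 forms. No bond breaks outright. C8-C2 drops to a single bond, C6-C9 drops to a single bond, C7-C3 drops to a single bond, and C2-C6 rises to a double bond. I check the groups. C9 carries the ethyl group, C3 the methoxy group, C7 the cyano group, and C8 is a methylene end. The chain C9, C6, C2, C8 is joined at both ends to the pair C7, C3, so a ring of six carbons closes in the product.

The step drawn here, read from left to right, is a Diels-Alder reaction.

Now to the calculation. The saddle point and the minima on both sides were optimised at B3LYP-D3(BJ)/def2-SVP, and every other level here is a single point on those structures. At the saddle point the reacting atoms form a ring of six atoms, and its shape is exo.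

I have three questions. How high is the barrier? What is the reaction energy? How far do these two numbers differ from level to level?

The level is B3LYP-D3(BJ)/def2-SVP in the gas phase, the energies are given in electronic energy and a barrier is counted from the separated molecules, unless something else is named. The calculation finds a barrier that comes to 20.4 kcal/mol in electronic energy above the separated molecules at B3LYP-D3(BJ)/def2-SVP in the gas phase. Across the whole step I note a reaction energy that comes to -36.4 kcal/mol in electronic energy between the separate, relaxed molecules of the two sides at B3LYP-D3(BJ)/def2-SVP in the gas phase.

Those two are my reference. I commit to them and change one thing at a time where the names allow it.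

I begin with a new functional and a new basis set at once. What is the barrier there? The single point delivers a barrier that comes to 21.1 kcal/mol in electronic energy above the separated molecules at PBE0-D3(BJ)/def2-TZVP//B3LYP-D3(BJ)/def2-SVP in the gas phase. For the two sides I write down a reaction energy that comes to -39.7 kcal/mol in electronic energy between the separate, relaxed molecules of the two sides at PBE0-D3(BJ)/def2-TZVP//B3LYP-D3(BJ)/def2-SVP in the gas phase. From B3LYP-D3(BJ)/def2-SVP to PBE0-D3(BJ)/def2-TZVP//B3LYP-D3(BJ)/def2-SVP the barrier, counted from the separated molecules, moves by 0.7 kcal/mol: the two values count as about the same; both barriers are in electronic energy in the gas phase.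

Next functional. I go back to the basis set of my reference. What comes out for the barrier? This single point has a barrier that comes to 24.0 kcal/mol in electronic energy above the separated molecules at ωB97X-D/def2-SVP//B3LYP-D3(BJ)/def2-SVP in the gas phase. Its counterpart for the whole step is a reaction energy that comes to -44.4 kcal/mol in electronic energy between the separate, relaxed molecules of the two sides at ωB97X-D/def2-SVP//B3LYP-D3(BJ)/def2-SVP in the gas phase. From B3LYP-D3(BJ)/def2-SVP to ωB97X-D/def2-SVP//B3LYP-D3(BJ)/def2-SVP the barrier, counted from the separated molecules, rises by 3.6 kcal/mol; both barriers are in electronic energy in the gas phase.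

One level remains. I keep that functional and switch the basis set. What are the two numbers now? For the saddle point I read a barrier that comes to 27.5 kcal/mol in electronic energy above the separated molecules at ωB97X-D/def2-TZVP//B3LYP-D3(BJ)/def2-SVP in the gas phase. For the two sides I note a reaction energy that comes to -37.4 kcal/mol in electronic energy between the separate, relaxed molecules of the two sides at ωB97X-D/def2-TZVP//B3LYP-D3(BJ)/def2-SVP in the gas phase. From B3LYP-D3(BJ)/def2-SVP to ωB97X-D/def2-TZVP//B3LYP-D3(BJ)/def2-SVP the barrier, counted from the separated molecules, rises by 7.1 kcal/mol; both barriers are in electronic energy in the gas phase.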